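`C=C/[CH:8]=[N+:1](/C)[O-:6].FC[C:3]#[CH:5]>>C=C[C@@H:8]1[N:1](C)[O:6][CH:5]=[C:3]1CF`

`C/[CH:8]=[N+:1](/C)[O-:6].FC[C:3]#[CH:5]>>C[C@H:8]1[N:1](C)[O:6][CH:5]=[C:3]1CF`

Taken from left to right as drawn, each of the two reactions is a 1,3-dipolar cycloaddition of a nitrone to an alkyne.

Both reactions start from the same alkyne: C5 carries a hydrogen, C3 carries a fluoromethyl group, and a triple bond joins the two. Both nitrones share one core: C8 carries a hydrogen and is double-bonded to N1, N1 carries a methyl group and the positive charge, and O6 on N1 carries the negative charge. The left-hand side of the vinyl member is the alkyne plus the nitrone with a vinyl group on C8; that of the methyl member is the alkyne plus the nitrone with a methyl group on C8. The right-hand side of each member is a single uncharged molecule with a ring of five atoms, running C8, N1, O6, C5, C3 and back to C8. The same two bonds form in both reactions: C8-C3 and O6-C5. C8-N1 drops to a single bond. C3-C5, a triple bond on the left-hand side, is a double bond on the right-hand side. The one group changed from member to member is the vinyl or methyl group. On each side of each reaction it sits directly on C8, an atom whose bonds change.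

The four numbers rest on the structures optimised at B3LYP-D3(BJ)/def2-SVP; a reaction energy is, for both members, the difference between the separate, relaxed molecules of the two sides, left-hand side subtracted from right-hand side; what is compared throughout is the electronic reaction energy in the gas phase; which member has the lower, that is the more negative, reaction energy is said only for differences above 1.0 kcal/mol. The vinyl member has a reaction energy of -46.1 kcal/mol at B3LYP-D3(BJ)/def2-SVP, the methyl member one of -51.7 kcal/mol: the methyl member is lower in reaction energy by 5.6 kcal/mol. The reaction energies at B3LYP-D3(BJ)/def2-TZVP are -38.8 kcal/mol (the vinyl member) and -43.5 kcal/mol (the methyl member); the methyl member's reaction energy is the lower of the two, by 4.7 kcal/mol. On paper, the methyl member's reaction forwards and the vinyl member's backwards add up to an exchange, whose energy is the methyl member's reaction energy less the vinyl member's. The vinyl member's reaction energy shifts by +7.3 kcal/mol between B3LYP-D3(BJ)/def2-SVP and B3LYP-D3(BJ)/def2-TZVP; the methyl member's shifts by +8.2 kcal/mol; the difference between the two changes by 0.9 kcal/mol, from -5.6 kcal/mol to -4.7 kcal/mol. For 482 counted pairs from 461 reactions of the class, the median sizes are 7.5 kcal/mol for the shift of a reaction energy and 0.6 kcal/mol for the change of a difference; in eight pairs out of ten the change stays at 1.1 kcal/mol or less; 315 pairs can be ranked at B3LYP-D3(BJ)/def2-SVP, and at B3LYP-D3(BJ)/def2-TZVP the ranking is unchanged in 285, reversed in none and lost, as too close, in 30; this pair is one of the pairs counted for the class. In the case of one more pair from this class, the difference at B3LYP-D3(BJ)/def2-SVP serves as the estimate at B3LYP-D3(BJ)/def2-TZVP, to within 1.1 kcal/mol eight times out of ten; the ranking is kept in 285 of 315 ranked pairs; a difference changes by 0.6 kcal/mol in the median, a reaction energy on its own shifts by 7.5 kcal/mol: at least twice as much; agreement between the two settings is counted; the accuracy of either level is a separate matter. In this pair the difference changes by 0.9 kcal/mol, within the rule's 1.1 kcal/mol; the ranking is the same both times: the methyl member lies lower at B3LYP-D3(BJ)/def2-SVP and at B3LYP-D3(BJ)/def2-TZVP.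

How often such an estimate holds was counted on some computed cases of the class; for further cases it may hold less often.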